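The question is what barrier each orientation of `[CH2-][N+]#CC` across the ring double bond of `FC(F)(F)C1=CCCC1` has, and what each transition state looks like.

With labels, the partners are `C[C:4]#[N+:5][CH2-:7]` and `FC(F)(F)[C:9]1=[CH:6]CCC1`. In the nitrile ylide, C4 carries a methyl group and is joined by a triple bond to N5, which bears the formal positive charge. N5 is bonded to the methylene end C7, which bears the formal negative charge. In the alkene, C9 carries the trifluoromethyl group, while its double-bond partner C6 carries one hydrogen and no other group. The ring of the alkene has five atoms.

The ends of the ylide, C4 and C7, must bond to the two alkene carbons, and this can happen in two orientations. The path named trifluoromethyl-bearing carbon at unsubstituted carbon is drawn `C[C:4]#[N+:5][CH2-:7].FC(F)(F)[C:9]1=[CH:6]CCC1>>C[C:4]1=[N:5][CH2:7][C@@:9]2(C(F)(F)F)CCC[C@@H:6]12`, and there C4-C6 and C7-C9 form. The path named trifluoromethyl-bearing carbon at substituted carbon is drawn `C[C:4]#[N+:5][CH2-:7].FC(F)(F)[C:9]1=[CH:6]CCC1>>C[C:4]1=[N:5][CH2:7][C@H:6]2CCC[C@@:9]12C(F)(F)F`, and there C4-C9 and C7-C6 form. In both, the double bond between C6 and C9 drops to a single bond, and the triple bond between C4 and N5 drops to a double bond. Each product holds two five-membered rings that share one bond.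

From the structures, the forecaster reasoned that C7 would be the nucleophilic end of the dipole and C4 the electrophilic end, which is probably mistaken, since the nucleophilic end of a simple nitrile ylide is usually the nitrile carbon, here C4. The forecaster thought that the trifluoromethyl group would withdraw electrons from C9. The forecaster reasoned that C6 would then be the better site for a nucleophile, since negative charge would gather on C9 beside the three fluorines. The forecaster judged that the pairing of C7 with C6 would matter most. The forecaster thought that joining C4 to C9 would impose a penalty on that pairing. The forecaster reasoned that this penalty would only trim the advantage. The forecaster expected that the trifluoromethyl-bearing carbon at substituted carbon path would have the lower barrier.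

The setting, unless another is named: electronic energy, ωB97M-V/def2-TZVP//B3LYP-D3(BJ)/def2-SVP, the gas phase, with a barrier measured from the separated molecules. The blind forecast that the trifluoromethyl-bearing carbon at substituted carbon path would have the lower barrier does not hold: the barrier in electronic energy above the separated molecules at ωB97M-V/def2-TZVP//B3LYP-D3(BJ)/def2-SVP in the gas phase on the trifluoromethyl-bearing carbon at substituted carbon path, 2.5 kcal/mol, and that on the trifluoromethyl-bearing carbon at unsubstituted carbon path, 2.8 kcal/mol, are about the same.

Next come the transition states themselves. By bond order is meant the Wiberg bond order in the IAO basis, by charge the IAO charge, at B3LYP-D3(BJ)/def2-SVP. The transition state is early in both paths. The two forming bonds can be read off each saddle point. C4-C6 at the transition state of the trifluoromethyl-bearing carbon at unsubstituted carbon path, 2.41 Å, is shorter than C7-C9, 2.62 Å. C4-C9 at the transition state of the trifluoromethyl-bearing carbon at substituted carbon path, 2.47 Å, is shorter than C7-C6, 2.53 Å. In terms of progress, C7-C6 and C4-C9 are about equally far along at the transition state of the trifluoromethyl-bearing carbon at substituted carbon path.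

The gap between the two barriers comes next. Set side by side, the barrier in electronic energy above the separated molecules at ωB97M-V/def2-TZVP//B3LYP-D3(BJ)/def2-SVP in the gas phase of the trifluoromethyl-bearing carbon at unsubstituted carbon path and that of the trifluoromethyl-bearing carbon at substituted carbon path lie 0.3 kcal/mol apart, which counts as about the same. The trifluoromethyl-bearing carbon at substituted carbon path and the trifluoromethyl-bearing carbon at unsubstituted carbon path lie too close to name a winner.

Charge is the next question at these saddle points. For the ends of the ylide, the two paths are about the same in the charge on C4 and the charge on C7, all at the transition state. The alkene carbons remain to be compared. One saddle point carries C6 with a charge of -0.13 e at the transition state of the trifluoromethyl-bearing carbon at unsubstituted carbon path and C9 with a charge of -0.11 e. The other carries C9 with a charge of -0.08 e at the transition state of the trifluoromethyl-bearing carbon at substituted carbon path and C6 with a charge of -0.15 e.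

Beyond the saddle points lie the products `CC1=NC[C@@]2(C(F)(F)F)CCC[C@@H]12` and `CC1=NC[C@H]2CCC[C@@]12C(F)(F)F`. For the complete reaction, the reaction energy in electronic energy between the separate, relaxed molecules of the two sides at ωB97M-V/def2-TZVP//B3LYP-D3(BJ)/def2-SVP in the gas phase on the trifluoromethyl-bearing carbon at unsubstituted carbon path, -82.0 kcal/mol, is lower than that on the trifluoromethyl-bearing carbon at substituted carbon path, -80.7 kcal/mol. Finally, the barrier in electronic energy above the separated molecules at B3LYP-D3(BJ)/def2-SVP in the gas phase on the trifluoromethyl-bearing carbon at substituted carbon path, -1.2 kcal/mol, and that on the trifluoromethyl-bearing carbon at unsubstituted carbon path, -0.7 kcal/mol, are about the same.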